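`CC[C:6]#[N+:2][CH2-:1].CC[C:4]#[CH:5]>>CC[C:6]1=[N:2][CH2:1][CH:5]=[C:4]1CC`

`CC[C:6]#[N+:2][CH2-:1].c1ccc([C:4]#[CH:5])nc1>>CC[C:6]1=[N:2][CH2:1][CH:5]=[C:4]1c1ccccn1`

One class holds both reactions shown: taken from left to right as drawn, either one is a 1,3-dipolar cycloaddition of a nitrile ylide to an alkyne.

One swap separates the two: the ethyl member has an ethyl group on C4, and the 2-pyridyl member has a 2-pyridyl group there, joined through the ring carbon next to the pyridine nitrogen. Left-hand side, both members: two separate molecules. One is the nitrile ylide, with its methylene end C1, then N2, then C6. The other is a terminal alkyne, C4 triple-bonded to C5, with C5 carrying the hydrogen. Right-hand side: one molecule, with a five-membered ring running C1, N2, C6, C4, C5. New bonds, told once for both members: C6-C4 forms and C1-C5 forms. C4-C5 is triple on the left and double on the right. The carbon-nitrogen triple bond at C6 is gone as well, with a carbon-nitrogen double bond in its place. On the left, N2 carries a formal plus charge and C1 a formal minus charge; the right-hand side has neither. The swapped group sits directly on C4, an atom whose bonds change: on an alkyne carbon at the left, on a ring carbon at the right.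

The level B3LYP-D3(BJ)/def2-SVP and electronic energy are common to the four reaction energies; one definition serves both members: right-hand side less left-hand side, taken between the separate, relaxed molecules of the two sides; two reaction energies within 1.0 kcal/mol of each other are too close to call; otherwise the more negative one is named as the lower; structures are not part of the comparison: reactants and products are the gas-phase ones in both media.

The ethyl member has a reaction energy of -93.3 kcal/mol in the gas phase, the 2-pyridyl member one of -96.2 kcal/mol: a difference of 2.9 kcal/mol, and the 2-pyridyl member lies lower.

In a conductor-like polarizable continuum model of toluene, -92.5 kcal/mol is computed as the reaction energy of the ethyl member, -95.0 kcal/mol as that of the 2-pyridyl member; the two differ by 2.5 kcal/mol, with the 2-pyridyl member the lower.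

The difference, the 2-pyridyl member's reaction energy less the ethyl member's, is what a formal exchange would cost or give: the 2-pyridyl member's reaction forwards together with the ethyl member's backwards.

Putting the conductor-like model of toluene in place of the gas phase shifts the ethyl member's reaction energy by +0.8 kcal/mol and the 2-pyridyl member's by +1.2 kcal/mol: the difference goes from -2.9 kcal/mol to -2.5 kcal/mol, a change of 0.4 kcal/mol.

In this class, where 330 pairs of 305 reactions are counted, the median shift of a reaction energy is 0.6 kcal/mol in size, the median change of a difference 0.2 kcal/mol; eight in ten differences change by 0.3 kcal/mol or less; ranking is possible in the gas phase for 193 pairs: in the conductor-like model of toluene the ranking comes out the same in 183, opposite in none, too close to call in 10; this pair is one of the pairs counted for the class.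

In the case of one more pair from this class, the difference in the gas phase serves as the estimate in the conductor-like model of toluene, to within 0.3 kcal/mol eight times out of ten; the ranking is kept in 183 of 193 ranked pairs; one reaction energy alone shifts by 0.6 kcal/mol in the median, at least double the 0.2 kcal/mol of a difference; the 0.3 kcal/mol reflects how the differences scatter, not how accurate the continuum model is.

This pair: a change of 0.4 kcal/mol in the difference, outside the 0.3 kcal/mol that covers eight pairs in ten; in the gas phase as in the conductor-like model of toluene, the lower reaction energy belongs to the 2-pyridyl member.

How often such an estimate holds was counted on some computed cases of the class; for further cases it may hold less often.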